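Let us put the step on the board: `c1cc(ccc1)NC(/N=C1/C2(N(c3ccc(cc3)C)C(=S)N1[c:8]1[cH:2][c:9](C(F)(F)F)c(cc1)C#N)CCC2)=S.[C:6](F)(F)F>>[C:6](F)(F)(F)[C@H:2]1[C:9](=C(C=C[C:8]1N1/C(C2(CCC2)N(C1=S)c1ccc(cc1)C)=N\C(Nc1ccccc1)=S)C#N)C(F)(F)F`. The forecaster thought the trifluoromethyl radical reactive and electrophilic and expected it to add readily even to plain arenes. As drawn, the step is an addition of a small carbon radical to a carbon of a six-membered aromatic ring.

We can read the rest off the drawing. C6 is the radical carbon, and C2 is the ring carbon that bears hydrogen, bonded to C8 and C9. C8 carries the nitrogen of the heterocycle and C9 carries the trifluoromethyl group. C2-C6 forms, and C8-C2 and C9-C2 drop to single bonds.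

Now let us follow the forecaster's weighing. The forecaster reasoned that the strong new carbon-carbon bond would pay for the stabilization the ring gives up, so the step should release energy and the transition state should be early. An early transition state would mean a long C2-C6 distance. The forecaster judged the ring electron-poor and expected weak polar assistance. The forecaster expected repulsion between fluorine atoms at C2 as well, with a substituent on either side. Against this, the forecaster held that the radical formed should be stabilized on C8 and, mistakenly, on the carbon bearing the cyano group, which is meta to C2; the radical in fact spreads over C8, C9 and the carbon para to C2. The forecaster expected attractive dispersion from the large substrate to help the transition state. The forecaster concluded that the barrier should stand somewhat above that of addition to a plain arene. It expected the forming bond to stay long, since the poor electronic match should keep it from shortening.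

Now we want numbers, and counting starts at the isolated molecules, in gas-phase electronic energy. The origin of the coordinates and energies is OrbMol v2 (a neural network potential).

For the whole step we have a reaction energy of -20.5 kcal/mol between the isolated, relaxed molecules of both sides. The step has to clear a 3.4 kcal/mol barrier; the blind forecast of 7.0 kcal/mol for the barrier lay 3.6 kcal/mol too high. The path started from a single initial conformer.

Then we turn to the ring bonds at C2. In the ring we read a C8-C2 distance of 1.39 Å at the path's start and a C9-C2 distance of 1.38 Å at the path's reactant end. The saddle point shows C8-C2 measuring 1.42 Å in the transition state and a C9-C2 distance of 1.41 Å in the transition structure. Across from it we find C8-C2 at 1.50 Å at the path's end and a C9-C2 distance of 1.50 Å at the path's product end.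

That leaves the new bond, with C2-C6 measuring 1.55 Å at the path's end and a C2-C6 distance of 2.16 Å in the transition state. The forecast of 2.30 Å for C2-C6 was 0.14 Å too long. The potential stands in for ωB97M-V/def2-TZVPD. A fit to DFT on like steps raised the energy of the separated reactants by four tenths of a kcal/mol.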